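Which bonds have to be made and broken in `C[C@@H:9]1[O:1][O:3][O:5][C@H:6]1C>>C[CH:9]=[O:1].C/[CH:6]=[O+:5]\[O-:3]`? C6-C9 and O3-O1 have to break, and no bond forms between atoms that were apart.

The step drawn here, read from left to right, is a cycloreversion of a primary ozonide to a carbonyl oxide and a carbonyl compound.

What is the reactant? It is a five-membered ring of two carbons and three oxygens, in the sequence C9, O1, O3, O5, C6. C9 and C6 each carry one methyl group and one hydrogen.

What becomes of the ring atoms? C9 leaves with O1 as acetaldehyde, and O1-C9 rises to a double bond. C6 keeps O5 and O3: C6-O5 rises to a double bond, O5 bears the positive formal charge and O3, now terminal, the negative one. As drawn, the methyl group on C6 and O3 stand on the same side of that double bond.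

The level is B3LYP-D3(BJ)/def2-SVP throughout, and the kind of energy is electronic; every barrier is taken from the reactant at its lowest located minimum; every structure stays as optimised in the gas phase; a solvent model changes the energy alone.

From the gas phase to a conductor-like polarizable continuum model of acetonitrile this step's barrier goes from 16.6 kcal/mol to 13.8 kcal/mol, a shift of -2.8 kcal/mol with the change of medium.

With 32 steps of this class counted, the median of the shifts is -3.1 kcal/mol, and -3.6 kcal/mol to -2.4 kcal/mol is the span of eight in ten; this step is one of the counted; it lies within that span.

For a further step that belongs to this class, the estimate of the barrier in the conductor-like model of acetonitrile is the value in the gas phase less 3.1 kcal/mol, plus or minus 0.7 kcal/mol, the farthest that the span runs from its median; the margin is on the shift alone, not on how true the continuum model is.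

Carried out on this step, the rule gives 16.6 kcal/mol less 3.1 kcal/mol, that is 13.5 kcal/mol; the calculation in the conductor-like model of acetonitrile gives 13.8 kcal/mol; the gap, 0.3 kcal/mol, lies inside the margin; the barrier in the gas phase, left as it is, lies 2.8 kcal/mol from the value computed in the conductor-like model of acetonitrile.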